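`COC[N:9]=[N+:7]=[N-:3].C[C:2]#[C:6]c1ccoc1`

Both reactions join the azide `COCN=[N+]=[N-]` to an alkyne with a methyl group on C2. The 3-furyl member is drawn as `COC[N:9]=[N+:7]=[N-:3].C[C:2]#[C:6]c1ccoc1>>COC[n:9]1[n:7][n:3][c:6](-c2ccoc2)[c:2]1C`. The other carbon of the triple bond, C6, bears the group that varies: a 3-furyl ring in `C[C:2]#[C:6]c1ccoc1` and a difluoromethyl group in `C[C:2]#[C:6]C(F)F`. N3-C6 forms and N9-C2 forms, and a ring of five atoms closes. The azide, the methyl group on C2 and the way the ring closes are the same in both reactions: N3 goes to C6 and N9 goes to C2. The varied group stands directly on an atom that takes up a new bond.

From the structures alone, the azide would act mostly as the electron-rich partner, and an alkyne with a lowered accepting orbital would react more easily. The difluoromethyl group was thought to pull electron density from C6 and to lower that orbital. It was also thought to polarize the triple bond so that C6 would carry partial positive character, which would suit attack by N3, but this premise is probably mistaken, as such a group usually leaves the far carbon, C2, the more positive one. The 3-furyl ring was thought to donate into the triple bond and to place extra density on C6, which is probably the wrong carbon, as such donation would mainly enrich C2. The forecaster reasoned that this conjugation would be partly broken as the alkyne bends at C6, which would add to the cost of distortion. The forecaster concluded that the difluoromethyl member would have the lower barrier, and it guessed a figure for the gap.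

Unless something else is named, barriers are counted from the complex of the two partners and given in electronic energy, in the gas phase, at ωB97M-V/def2-TZVP//B3LYP-D3(BJ)/def2-SVP. The blind forecast that the difluoromethyl member would have the lower barrier holds: the barrier in electronic energy above the complex of the two partners at ωB97M-V/def2-TZVP//B3LYP-D3(BJ)/def2-SVP in the gas phase for the 3-furyl member, 26.0 kcal/mol, is higher than that for the difluoromethyl member, 23.2 kcal/mol. Between the two members, the barrier in electronic energy above the complex of the two partners at ωB97M-V/def2-TZVP//B3LYP-D3(BJ)/def2-SVP in the gas phase of the difluoromethyl member lies 2.8 kcal/mol below that of the 3-furyl member. On the size of that gap, the blind forecast of 2.0 kcal/mol for the gap by which the difluoromethyl member would lie below the other, both barriers taken in electronic energy above the complex of the two partners at ωB97M-V/def2-TZVP//B3LYP-D3(BJ)/def2-SVP in the gas phase, came out 0.8 kcal/mol too small, which counts as a hit.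

The transition states come next. Bond orders are Wiberg bond orders in the IAO basis, at B3LYP-D3(BJ)/def2-SVP. The varied group stands on C6. The bonds to take up in turn are N3-C6, then N9-C2. In the optimised structures, N9-C2 at the transition state of the 3-furyl member, 2.22 Å, and N3-C6, 2.19 Å, are about the same, while N3-C6 at the transition state of the difluoromethyl member, 2.16 Å, is shorter than N9-C2, 2.22 Å. As for how far each bond has come, at the transition state of the 3-furyl member, N3-C6 and N9-C2 are about equally far along. At the transition state of the difluoromethyl member, N3-C6 and N9-C2 are about equally far along. Across the pair, the two members are about the same in the N9-C2 distance, the N3-C6 distance, the mean share of their change in bond order that the two forming bonds have made and the synchronicity, all at the transition state. On the place of the saddle point along the path, the transition state is early in both members. Where the step ends, the reaction energy in electronic energy between the minima at the two ends of the path at ωB97M-V/def2-TZVP//B3LYP-D3(BJ)/def2-SVP in the gas phase for the 3-furyl member, -65.1 kcal/mol, is higher than that for the difluoromethyl member, -70.4 kcal/mol. The calculation also gives a barrier for the 3-furyl member of 22.7 kcal/mol in electronic energy above the complex of the two partners at B3LYP-D3(BJ)/def2-SVP in the gas phase. Its counterpart shows a barrier for the difluoromethyl member of 20.0 kcal/mol in electronic energy above the complex of the two partners at B3LYP-D3(BJ)/def2-SVP in the gas phase.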